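In the azide `[N-:2]=[N+:8]=[N:5]c1cccc(F)c1`, N5 carries the aromatic ring with its meta fluorine, N8 is the central atom of the chain, and N2 is the free end. In the alkyne `C[C:1]#[C:3]SC`, C3 bears the methylthio group and C1 bears a methyl group. Both alkyne carbons are substituted, so neither carries a hydrogen. The reaction as drawn is `Fc1cccc([N:5]=[N+:8]=[N-:2])c1.CS[C:3]#[C:1]C>>CS[c:3]1[n:5](-c2cccc(F)c2)[n:8][n:2][c:1]1C`.

The step drawn here, read from left to right, is a 1,3-dipolar cycloaddition of an azide to an alkyne.

N5-C3 and N2-C1 are the new bonds of this step. The product carries a five-membered ring of three nitrogens and two carbons, with the methylthio group on the carbon next to the aryl-bearing nitrogen.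

From these structures alone, a forecaster would look first at the alkyne. The forecaster reasoned that an internal alkyne without strain or strong activation would demand more distortion than a terminal one. The meta fluorine should activate the azide only modestly. The sulfur should help only a bit by polarizing the triple bond. The forecaster concluded that the step would be a slow thermal process. The forecaster reasoned that two new sigma bonds would replace weaker pi bonding and that the new ring would bring added stabilization. It expected a strongly exothermic step, trimmed somewhat by the methylthio group standing beside the aryl ring.

How high, then, is the saddle point? Unless something else is named, barriers are counted from the separated molecules and given in electronic energy, in the gas phase, at ωB97M-V/def2-TZVP//B3LYP-D3(BJ)/def2-SVP. The calculation arrives at a barrier that comes to 20.7 kcal/mol in electronic energy above the separated molecules at ωB97M-V/def2-TZVP//B3LYP-D3(BJ)/def2-SVP in the gas phase.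

The blind forecast of 25.0 kcal/mol for the barrier in electronic energy above the separated molecules at ωB97M-V/def2-TZVP//B3LYP-D3(BJ)/def2-SVP in the gas phase lies 4.3 kcal/mol over the calculated value.

The number also depends on the method applied to the structures. One set of structures, the saddle point and the minima on both sides as optimised at B3LYP-D3(BJ)/def2-SVP, gives a barrier in electronic energy above the separated molecules in the gas phase of 14.4 kcal/mol at B3LYP-D3(BJ)/def2-SVP, 20.7 kcal/mol at M06-2X/6-311+G(d,p), 21.0 kcal/mol at ωB97X-D/6-311+G(d,p) and 20.7 kcal/mol at ωB97M-V/def2-TZVP. Set against the energy from the optimisation itself, from B3LYP-D3(BJ)/def2-SVP to M06-2X/6-311+G(d,p)//B3LYP-D3(BJ)/def2-SVP the barrier, counted from the separated molecules, rises by 6.3 kcal/mol; both barriers are in electronic energy in the gas phase. From B3LYP-D3(BJ)/def2-SVP to ωB97X-D/6-311+G(d,p)//B3LYP-D3(BJ)/def2-SVP the barrier, counted from the separated molecules, rises by 6.6 kcal/mol; both barriers are in electronic energy in the gas phase.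

What remains is where the step leads. The path ends with a reaction energy that comes to -63.8 kcal/mol in electronic energy between the minima at the two ends of the path at ωB97M-V/def2-TZVP//B3LYP-D3(BJ)/def2-SVP in the gas phase. The same path shows a reaction energy that comes to -60.9 kcal/mol in electronic energy between the minima at the two ends of the path at B3LYP-D3(BJ)/def2-SVP in the gas phase. The step delivers a reaction energy that comes to -69.7 kcal/mol in electronic energy between the separate, relaxed molecules of the two sides at ωB97M-V/def2-TZVP//B3LYP-D3(BJ)/def2-SVP in the gas phase.

The blind forecast of -55.0 kcal/mol for the reaction energy in electronic energy between the separate, relaxed molecules of the two sides at ωB97M-V/def2-TZVP//B3LYP-D3(BJ)/def2-SVP in the gas phase lies 14.7 kcal/mol over the calculated value.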